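Groups at the reacting atoms in `CCOC[CH2:1][C:7](=O)[CH:4]=[N+:8]=[N-:6]>>CCOC[CH2:1][CH:4]=[C:7]=O.[N:8]#[N:6]`: C7 is a ketone carbonyl carbon, flanked by C4 and C1. C4 carries one hydrogen and the diazo unit, with N8 bound to C4 and N6 at the end. C1 is a methylene carbon, and its other neighbour is a second methylene that bears the ethoxy group. The step drawn here, read from left to right, is a Wolff rearrangement.

Note to self on the two sides. The left holds one molecule, the diazo ketone, with a formal plus charge on N8 and a formal minus charge on N6. The right holds two neutral molecules. One is a ketene, in which C4 bears its hydrogen and the chain starting at C1, and C7 has two neighbours, C4 and its oxygen. The other is dinitrogen, N8 and N6 joined by a triple bond, with no formal charges. New on the product side: C1-C4 forms. Gone from the reactant side: C1-C7 breaks, and C4-N8 breaks. C7-C4 rises to a double bond.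

Both levels are run on one set of geometries, from B3LYP-D3(BJ)/def2-SVP; the energies are electronic, in the gas phase; reaction energies are differences between the separate, relaxed molecules of the two sides. This step's reaction energy is -24.7 kcal/mol at B3LYP/def2-SVP and -22.1 kcal/mol at B3LYP-D3(BJ)/def2-SVP: a shift of +2.6 kcal/mol. Within the class, over 110 counted steps, shifts run from +2.1 kcal/mol to +3.8 kcal/mol in eight cases of ten, with a median of +3.0 kcal/mol; among those counted, this step lies inside that span. Given a further step of the class, the reaction energy at B3LYP-D3(BJ)/def2-SVP is estimated as the one at B3LYP/def2-SVP plus 3.0 kcal/mol, usually to within 0.9 kcal/mol, as far as that span reaches from the median; it is the shift's spread that the margin measures: how near either level comes to the true value is another matter. This step by the rule: -24.7 kcal/mol plus 3.0 kcal/mol comes to -21.7 kcal/mol; at B3LYP-D3(BJ)/def2-SVP the calculation gives -22.1 kcal/mol; 0.4 kcal/mol apart, inside the margin.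

How often such an estimate holds was counted on some computed cases of the class; for further cases it may hold less often.

This step's reaction energy is better taken from ωB97M-V/def2-TZVP, which on the same geometries gives -33.1 kcal/mol.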